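Every bond, the stereocentre of the piperidine ring, the methyl-bearing benzimidazole attached at that centre and the fluorinated imidazopyridine stay the same on both sides of the step: `[CH2:1]1CC[C@@H]([CH2:6][N:2]1[C:5](=[O:3])[c:4]1nc2ccccn2c1F)c1[nH]c2c(c(ccc2)C)n1`

The energies and coordinates were taken from OrbMol v2, a neural network potential. The carbonyl carbon C5 joins three partners: O3, the ring nitrogen N2 and C4, an aromatic carbon of the fused bicycle. C4 in turn sits between a ring nitrogen and the carbon bearing fluorine. The motion is a rotation about the carbon-nitrogen bond of a tertiary amide. N2 carries two methylene groups of the piperidine ring. C1 belongs to the unsubstituted stretch of the ring, while C6 is directly bonded to the stereocentre, the carbon that holds the benzimidazole.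

The drawing leaves several matters open. Which of the two methylene groups shares the side of O3 at each end of the step? By what route do they exchange places around the carbonyl plane? What becomes of the geometry at N2 on the way? Does the axis itself stretch, and does the carbonyl respond? Does the aromatic group stay put at C4? What does the passage cost, and do the two ends lie at one energy?

The side of O3 is held by C6 at the start and by C1 at the end. The torsion angles about the axis trace the exchange. The torsion angle O3-C5-N2-C1 reads 61° in the transition state, against about -150° at the start and about 5° at the end. At the transition state the torsion angle O3-C5-N2-C6 comes to -62°; it is about -5° at the start and about -175° at the end. At the transition state both groups on N2 lean toward O3, one on each face of the carbonyl plane. The bond lengths around C5 come next. At the start C5-N2 is 1.36 Å, at the saddle point 1.44 Å, at the end 1.36 Å. At the saddle point C5-O3 reads 1.20 Å; it is 1.23 Å at the start and 1.22 Å at the end. The nitrogen centre has its own reading. The angle sum at N2 goes from 353° at the start to about 330° in the transition structure and to 360° at the end. The aromatic group answers the last question of shape. C5-C4 is 1.47 Å in the transition state, against 1.49 Å at the start and 1.50 Å at the end. C5-C4 turns as well on the way.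

The path traced here is a single route around the axis. Only one of the two ways over the top was followed. The energies come from the same model as the geometries. OrbMol v2 imitates ωB97M-V/def2-TZVPD. The question of cost now applies to the three points. Counting starts at the starting minimum, in gas-phase electronic energy, except where stated. The step meets a barrier of 16.2 kcal/mol in electronic energy. A single starting conformer underlies the barrier. The end faces a return barrier of 12.5 kcal/mol in electronic energy. The step ends 3.7 kcal/mol above its start in electronic energy. With thermal terms added, the step presents a barrier of 15.5 kcal/mol in free energy (298 K, one atmosphere, Grimme's treatment of low modes). The free energy of the step at 298 K comes to 3.4 kcal/mol.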